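`C[SiH:9](C)[O:5]/[CH:7]=[CH:6]\[C:3](c1ccc(Cl)cc1)=[O:1]`

Start with O1-Si9 and O5-Si9, the bond to be made and the bond to be broken, in this drawing: `C[SiH:9](C)[O:5]/[CH:7]=[CH:6]\[C:3](c1ccc(Cl)cc1)=[O:1]>>C[SiH:9](C)[O:1]/[C:3](c1ccc(Cl)cc1)=[CH:6]\[CH:7]=[O:5]`. As drawn, from left to right, this step is a 1,5-shift of a silyl group between the two oxygens of a silyl enol ether of a 1,3-dicarbonyl compound.

The reactant is an aryl ketone with a silyl enol ether at the other end of its chain. C3 is the carbonyl carbon: it is double-bonded to O1, carries a para-chlorophenyl ring and is joined by a single bond to C6. C6 bears one hydrogen and is double-bonded to C7. C7 bears one hydrogen and O5, and O5 is joined to Si9. Besides O5, the silicon carries two methyl groups and one hydrogen. The drawing places O5 and C3 cis across the C6-C7 double bond.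

O1-Si9 forms and O5-Si9 breaks, and the silicon keeps its two methyl groups and its hydrogen. Along the carbon chain, C3-C6 rises to a double bond and C6-C7 drops to a single bond. At the oxygen ends, C7-O5 rises to a double bond and O1-C3 drops to a single bond. Each carbon keeps the hydrogen or the aryl ring it had, and the chain stays in one piece.

The product is an aldehyde at C7, with O5 as its carbonyl oxygen. C3 now bears the silyloxy oxygen O1 along with the aryl ring, and O1 and C7 stand cis across the new C3-C6 double bond.

On geometries from B3LYP-D3(BJ)/def2-SVP throughout: electronic energies in the gas phase, with barriers from the reactant at its lowest located minimum. This step's barrier is 9.0 kcal/mol at M06-2X/def2-TZVP and 7.7 kcal/mol at ωB97M-V/def2-TZVP: it moves by -1.3 kcal/mol. The class's own record, 49 steps computed alike: a median move of -1.4 kcal/mol, eight of ten from -1.9 kcal/mol to -0.8 kcal/mol: this step lies inside that span. In eight of ten or more of these steps the class's median, added to the barrier at M06-2X/def2-TZVP, gave the barrier at ωB97M-V/def2-TZVP to within 0.6 kcal/mol: on a next step of the class computed alike allow for that much. This step's own sum, 7.6 kcal/mol, misses its barrier at ωB97M-V/def2-TZVP by 0.1 kcal/mol: within the allowance.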